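Drawn as `CC(=O)N[C:6](/[CH:4]=[CH:1]\[CH:5]=[CH2:3])=[CH2:2]>>CC(=O)N[C:6]1=[CH:4][CH:1]=[CH:5][CH2:3][CH2:2]1`, the step makes C3-C2 between the two methylene ends of the chain, C6-C2, C1-C4 and C3-C5 each drop to a single bond, and C4-C6 and C5-C1 each rise to a double bond. The reactant is an open chain of six carbons in which three double bonds alternate with two single bonds. Its central double bond, C1-C4, is drawn cis, with C6 and C5 on the same side. Both ends of the chain, C2 and C3, are unsubstituted methylene carbons. C4, C1 and C5 each carry one hydrogen and no other group. The one substituent stands on C6, the carbon next to the C2 end: an acetamide group bound through its nitrogen, which carries one hydrogen and the acetyl carbonyl. C2 has that substituted carbon as its neighbour, whereas C3 has the unsubstituted C5. The product is a ring of six carbons holding two double bonds. In it C2 and C3 are adjacent methylene carbons, each bearing two hydrogens and two carbon neighbours.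

We have computed 39 reactions of this reaction's class ourselves and counted them into a card (the numbers of one class's reactions, counted together); as drawn, each of them is a 6 pi electrocyclic ring closure; they all start from a 2-substituted hexatriene. Measured from the minimum at the reactant end of the path, every barrier here is an electronic energy at ωB97M-V/def2-TZVP//B3LYP-D3(BJ)/def2-SVP in the gas phase. The card's barriers have a median of 23.0 kcal/mol; eight of ten lie between 21.2 kcal/mol and 24.3 kcal/mol. Tried on its own members, each left out in turn, the median of the others misses the calculated barrier by 1.0 kcal/mol on the mean; 92% of these estimates lie within two kcal/mol. The card's estimate for this reaction, made without it, comes to 23.1 kcal/mol. The barrier that the calculation finds for this reaction is 22.0 kcal/mol. Held against the range that eight in ten of the card's barriers fill, this barrier lies inside it. Estimate and calculation lie 1.1 kcal/mol apart, the estimate too high; on the mean the card errs by 1.0 kcal/mol, so this miss is about as large. At the saddle point, for C3-C2 eight of ten of the card's reactions have 2.27 Å to 2.29 Å, the card estimates 2.28 Å, and the calculation gives 2.29 Å.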